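Which bonds have to be made and broken, and between which labelled atoms? The reaction as drawn holds the answer: `CC(=O)[C@@H:9]([C:4](C)=[O:8])[SiH:5](C)C>>CC(=O)/[CH:9]=[C:4](\C)[O:8][SiH:5](C)C`.

The step drawn here, read from left to right, is a 1,3-shift of a silyl group from carbon to oxygen.

Si5-O8 is the one bond that forms, and Si5-C9 is the one bond that breaks. Si5 starts on C9 and ends on O8. These two atoms are both joined to C4, which places O8 two bonds from C9 in the reactant.

What else changes between the two sides? Two further bonds change their order. C9-C4 rises to a double bond, and C4-O8 drops to a single bond. With these four bonds the list of changes is complete.

What does the starting molecule carry at its reacting atoms? The reactant, `CC(=O)[CH:9]([C:4](C)=[O:8])[SiH:5](C)C`, is a diketone in which two acetyl groups sit on one central carbon, C9. C9 also bears one hydrogen and the dimethylsilyl group, which makes four single bonds at that carbon. C4 is the carbonyl carbon of one acetyl group: it bears a methyl group and is doubly bonded to O8. O8 has no other bond in this structure. Si5 bears one hydrogen and two methyl groups, in addition to its bond to C9.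

What stands on these atoms in the product? The product, `CC(=O)/[CH:9]=[C:4](\C)[O:8][SiH:5](C)C`, is a silyl enol ether. O8 now links C4 to Si5 by two single bonds. C4 keeps its methyl group and C9 keeps its hydrogen. The second acetyl group stays on C9 and is drawn as in the reactant, with its carbonyl group intact, and it now sits directly on the new carbon-carbon double bond. Si5 keeps its hydrogen and both methyl groups, and it has four bonds on either side of the arrow.

Does anything enter or leave? The two species are isomers, and neither carries a formal charge. Si5, C9, C4 and O8 are the reacting atoms, and every other group is carried along unchanged.

What shape does the transition state take? In the calculation it has the carbonyl of the second acetyl group s-cis to the forming C9-C4 double bond.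

A bond's progress is the share made of its change in Wiberg bond order from end to end of the path; the energies, electronic, in the gas phase, at B3LYP-D3(BJ)/def2-SVP, count from the minimum at the reactant end of the path. The step has a barrier of 26.5 kcal/mol and a reaction energy of -13.1 kcal/mol. The saddle point has Si5-O8 at 1.98 Å (bond order 0.41) and Si5-C9 at 2.34 Å (bond order 0.34).

55%: so far, on the mean, the two forming and breaking bonds have come at the saddle point; over 136 steps of the class, computed alike, the median is 54%, and the middle eight tenths run from 52% to 55%: this step lies at the upper edge of that span, within a point of its end. These steps split at their median reaction energy, -7.9 kcal/mol: the more downhill half has its saddle points at a median of 53%, the other half at 54%: within a point of each other: in this class the two halves do not part; this step is of the more downhill half. Three classes, computed alike and ordered by their median reaction energies, each with that median and, behind it, the median of how far the bonds have come at its saddle points: a 1,3-dipolar cycloaddition of a nitrile oxide to a thiocarbonyl group, 64 steps: -35.4 kcal/mol, 23%; a hetero-Diels-Alder reaction of a diene with a heterodienophile, 617 steps: -15.4 kcal/mol, 43%; this step's class, 136 steps: -7.9 kcal/mol, 54%. In this step's class the bonds have come within 2 points of the class's median in eight of ten or more of the steps: so much to allow for on a next step of the class. At the more reliable ωB97M-V/def2-TZVP the median reaction energy for the 1,3-dipolar cycloaddition of a nitrile oxide to a thiocarbonyl group would be about -45 kcal/mol in place of -35.4 kcal/mol.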